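The bonds to be made in `c1cc([C:5]#[N+:4][S-:3])ccc1C1CC1.[CH:8]#[CH:7]>>c1cc(-[c:5]2[n:4][s:3][cH:7][cH:8]2)ccc1C1CC1` are C5-C8 and S3-C7; C5-N4 and C8-C7 stay, each with a change of order.

As drawn, from left to right, this step is a 1,3-dipolar cycloaddition of a nitrile sulfide to an alkyne.

What does the first molecule bring to the new bonds? In `[S-:3][N+:4]#[C:5]c1ccc(C2CC2)cc1` a chain of three atoms runs from C5 through N4 to S3. C5 is joined to N4 by a triple bond, N4 carries a formal positive charge, and S3, bonded to N4 alone, carries a formal negative charge. The ends of the chain are C5 and S3, so these two atoms take up the new bonds.

What stands on C5 beyond the chain? A benzene ring is bonded to C5, and the ring carbon opposite that point of attachment bears a cyclopropyl group, a ring of three carbons. Neither ring holds a labelled atom, and both are drawn alike on the two sides of the reaction.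

What does the second molecule bring? `[CH:8]#[CH:7]` consists of C7 and C8, joined by a triple bond, each bearing one hydrogen. Nothing but the labels tells C7 from C8. Pairing C8 with C5 and C7 with S3, or the reverse, draws the same product.

What becomes of the two triple bonds? As drawn, no bond breaks. Written with localised bonds on the right, C5-N4 drops to a double bond, and C8-C7 drops to a double bond as well.

What is new in the product? `[cH:7]1[cH:8][c:5](-c2ccc(C3CC3)cc2)[n:4][s:3]1` holds a five-membered isothiazole ring, closed by the new C5-C8 and S3-C7 bonds. The formal charges on N4 and S3 are gone. C5 now bears the benzene ring, and C8 and C7 bear one hydrogen each.

Both barriers count from the separated molecules, at B3LYP-D3(BJ)/def2-SVP, with geometries and harmonic frequencies of that level, as ideal gases at 298.15 K and 1 atm each; in this class two molecules meet at the saddle point. A Gibbs free energy of activation adds to the electronic barrier the changes in zero-point energy, thermal enthalpy and, times minus the temperature, entropy. A correction of +10.5 kcal/mol leads from 6.7 kcal/mol in electronic energy to 17.2 kcal/mol in free energy. By itself the entropy term is +10.6 kcal/mol: two molecules that moved freely are one unit at the saddle point, and that motion is now vibration. 337 reactions counted for the class: a median correction of +12.0 kcal/mol, four in five between +10.6 kcal/mol and +13.8 kcal/mol; here it lies under that range. What to try on a further reaction of the class: add 12.0 kcal/mol, allow a margin of 1.8 kcal/mol; at least four cases in five stayed inside that. For this reaction the sum is 18.7 kcal/mol, the computed barrier 17.2 kcal/mol: a gap of 1.5 kcal/mol, inside the margin; the margin is the longer of that range's two sides from the median, so a reaction beyond the end nearer the median can still lie inside it.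

How often such an estimate holds was counted on some computed cases of the class; for further cases it may hold less often.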